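The one bond to be made in `CS(=O)(=O)[C-:9]([N+:7](C)=[CH2:6])[C:2](C1CC1)=[O:5]>>CS(=O)(=O)[C:9]1=[C:2](C2CC2)[O:5][CH2:6][N:7]1C` is C6-O5, and the drawing has no bond that breaks outright.

The step drawn here, read from left to right, is a ring closure of an acyl azomethine ylide to a 4-oxazoline.

What does the reactant carry at its reacting atoms? C9 bears the formal negative charge and is bonded to three atoms: N7, the carbonyl carbon C2 and the sulfur of a methylsulfonyl group. N7 bears the formal positive charge, holds a methyl group and is double-bonded to C6, a methylene end. C2 holds a cyclopropyl group and is double-bonded to O5.

What becomes of the bonds along the chain of O5, C2, C9, N7 and C6? C2-O5 drops to a single bond, C9-C2 rises to a double bond, and N7-C6 drops to a single bond.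

What does the new bond make of that chain? C6-O5 joins its two ends into a five-membered ring, in which C6 is a methylene carbon between O5 and N7. The product carries no formal charges.

The geometries are those optimised in the gas phase, and a solvent model enters by single-point energies on them; each barrier stands above the reactant at its lowest located minimum; the barriers told here are electronic energies, all at B3LYP-D3(BJ)/def2-SVP.

This step has a barrier of 3.3 kcal/mol in the gas phase and one of 4.6 kcal/mol in a conductor-like polarizable continuum model of acetonitrile: the change of medium shifts the barrier by +1.3 kcal/mol.

With 43 steps of this class counted, eight of ten shifts lie from +0.4 kcal/mol to +2.0 kcal/mol, around a median of +1.2 kcal/mol; this step is one of the counted; it lies within that span.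

As for a further step of this class, add 1.2 kcal/mol to the value in the gas phase, and the result estimates that step's barrier in the conductor-like model of acetonitrile; the margin on that is 0.8 kcal/mol, the farthest that the span runs from its median; that margin is on the change of medium alone; the margin of this class is larger than half of its median shift (0.8 kcal/mol against 1.2 kcal/mol): in eight of ten counted steps the barrier shifts the same way, by +0.4 kcal/mol at one end and +2.0 kcal/mol at the other.

For the step at hand, 3.3 kcal/mol plus 1.2 kcal/mol gives 4.5 kcal/mol; computed in the conductor-like model of acetonitrile, the barrier is 4.6 kcal/mol; the two lie 0.1 kcal/mol apart, inside the margin; with nothing added the gap would be 1.3 kcal/mol.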